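What does this step do to each molecule, atom by atom, and where does it stand among steps of its kind?

Start with the groups at the reacting atoms. In the six-membered ring of `C[c:5]1[n:9][n:4][cH:3][n:10][n:8]1`, made of four nitrogens and two carbons, C5 carries a methyl group and C3 a hydrogen. The partner `CO/[CH:7]=[CH:11]/C=O` is an open chain: at its double bond, C7 carries a methoxy group and a hydrogen, and C11 carries an aldehyde group and a hydrogen. The product side is one bicyclic molecule, `CO[C@@H:7]1[C@H:3]2[N:4]=[N:9][C@:5](C)([N:8]=[N:10]2)[C@H:11]1C=O`. The step drawn here, read from left to right, is a Diels-Alder reaction of an azine with an alkene.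

Two bonds are new on the product side, C5-C11 and C3-C7, and none is gone. C11-C7 drops to a single bond. Each of C5-N8, C5-N9, N10-C3 and N4-C3 drops to a single bond. N9-N4 rises to a double bond, and so does N8-N10. C3 and C5 are now the bridgeheads, joined by three bridges: N4 and N9, N10 and N8, and C7 and C11. The four neighbours of C5 are the methyl carbon, N8, N9 and C11. Those of C3 are a hydrogen, N4, N10 and C7.

Electronic energies in the gas phase are used throughout; one set of geometries, optimised at B3LYP-D3(BJ)/def2-SVP, serves both levels; each reaction energy is taken between the separate, relaxed molecules of the two sides. This step's reaction energy reads -9.3 kcal/mol at M06-2X/def2-TZVP and -12.7 kcal/mol at ωB97M-V/def2-TZVP; the shift is -3.4 kcal/mol. Within the class, over 586 counted steps, the shift has a median of -3.1 kcal/mol, eight of ten from -3.7 kcal/mol to -2.6 kcal/mol; among those counted, this step lies inside that span. On a further step of the class, its reaction energy at M06-2X/def2-TZVP less 3.1 kcal/mol stands for the one at ωB97M-V/def2-TZVP, usually to within 0.6 kcal/mol, as far as that span reaches from the median; the margin is on the shift between the two levels alone, not on how accurate either level is. This step by the rule: -9.3 kcal/mol less 3.1 kcal/mol comes to -12.4 kcal/mol, where ωB97M-V/def2-TZVP gives -12.7 kcal/mol; the difference, 0.3 kcal/mol, is inside the margin.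

How often such an estimate holds was counted on some computed cases of the class; for further cases it may hold less often.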